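Two bonds have to change in `CCC/[CH:8]=[CH:7]/[CH2:4][N+:3](C)(C)[O-:2]>>CCC[C@H:8]([CH:7]=[CH2:4])[O:2][N:3](C)C`: C8-O2 has to form and C4-N3 has to break. As drawn, from left to right, this step is a [2,3]-Meisenheimer rearrangement of an allylic amine oxide.

The reactant is an overall neutral molecule that holds two formal charges: N3 is positive, and O2, bonded to it, is negative. N3 has four partners, namely O2, two methyl groups and the methylene carbon C4. C4 is bonded to C7, and C7 is joined by a trans double bond to C8, which carries a hydrogen and a propyl group. The product is an uncharged hydroxylamine ether. In it, O2 is bonded to N3 and to C8, and N3 has three partners: O2 and the two methyl groups. The new bond C8-O2 stands at the other end of the three-carbon allyl unit from C4. C8-C7 drops to a single bond and C7-C4 rises to a double bond, so C4 becomes the methylene end of a vinyl group on C8. C8 has four different partners in the product: a hydrogen, the propyl group, O2 and C7. It is a stereocentre, and the product is drawn as one enantiomer.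

The geometries come from B3LYP-D3(BJ)/def2-SVP and stay the same at both levels; each reaction energy is taken between the reactant and the product, each at its lowest located minimum; electronic energies in the gas phase are used throughout. From B3LYP-D3(BJ)/def2-SVP to ωB97M-V/def2-TZVP this step's reaction energy goes from -15.4 kcal/mol to -14.0 kcal/mol; the shift is +1.4 kcal/mol. In this class, with 91 steps counted, the median shift is +3.3 kcal/mol and eight of ten fall between +1.3 kcal/mol and +4.1 kcal/mol; this step is among those counted and lies inside that span. As to a further step of the class, the class's rule gives that step's reaction energy at ωB97M-V/def2-TZVP as the one at B3LYP-D3(BJ)/def2-SVP plus 3.3 kcal/mol; 2.0 kcal/mol is the margin (how far that span reaches from its median); the margin tells how well the one level can stand in for the other in this class, not how accurate either is; in this class the margin exceeds half of the median shift (2.0 kcal/mol against 3.3 kcal/mol): eight of ten counted steps shift the same way, by anything from +1.3 kcal/mol to +4.1 kcal/mol, so the rule gives the direction rather than the size. Worked on this step, -15.4 kcal/mol plus 3.3 kcal/mol makes -12.1 kcal/mol, against -14.0 kcal/mol at ωB97M-V/def2-TZVP; the difference, 1.9 kcal/mol, is inside the margin; without the median shift the two values lie 1.4 kcal/mol apart: on this step the rule widens the gap.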